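Take the drawing as it stands: `C[C:2]#[N+:9][CH-:3]/[C:1](C)=[C:5](/c1cccc(Cl)c1)[CH3:6]>>C/[CH:2]=[N:9]/[CH:3]=[C:1](/C)[C:5](c1cccc(Cl)c1)=[CH2:6]`. C2 carries a methyl group and is joined to N9 by a triple bond. N9 bears the formal positive charge, and its other neighbour, C3, bears the formal negative charge and one hydrogen. C3 is attached to C1, which carries a methyl group of its own and a double bond to C5. C5 carries the chlorophenyl ring and the methyl carbon C6, and H6 is the hydrogen on C6 that moves. The step drawn here, read from left to right, is a [1,6] shift of hydrogen from a methyl group, cis to the dipole on the far carbon of the vinyl group, to the nitrile carbon of a C-vinyl nitrile ylide, giving a 2-azatriene.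

One bond breaks, H6-C6, and one forms, H6-C2. In the product, C6-C5 rises to a double bond, C5-C1 drops to a single bond, C1-C3 rises to a double bond and C2-N9 drops to a double bond. The drawing leaves the rest open. Where does H6 stand between its two carbons at the saddle point, and how far has each bond come?

Two end points frame the question: the calculation has an H6-C6 distance of 1.11 Å at the reactant end of the path and an H6-C2 distance of 1.11 Å at the product end of the path. Between them lies a saddle point with a single imaginary frequency of 968i cm-1, and the optimised structure there has H6-C2 at 1.45 Å and H6-C6 at 1.29 Å at the transition state. Now to the progress of each bond: here the bond orders are of Wiberg's kind, in the IAO basis and the charges are IAO charges, at B3LYP-D3(BJ)/def2-SVP. The saddle point has H6-C6 with a bond order of 0.56 at the transition state and H6-C2 with a bond order of 0.37. Measured against the two ends, H6-C6 stands at 41% of its change in bond order, and H6-C2 stands at 40% of its change in bond order. Has one bond come further than the other? At the transition state, H6-C6 and H6-C2 are about equally far along.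

How much charge does H6 carry on the way across? The migrating atom has a charge of 0.13 e on H6 at the reactant end of the path, and then a charge of 0.12 e on H6 at the transition state.

Where between reactant and product does the saddle point lie? The transition state is central, and along the path the bonds change in one stage.

That leaves the height of the climb and the end of the step. For what comes now, energies are given in electronic energy at ωB97M-V/def2-TZVP//B3LYP-D3(BJ)/def2-SVP in the gas phase and a barrier is counted from the reactant at its lowest located minimum, unless something else is named. The climb comes out as a 13.8 kcal/mol barrier above the reactant at its lowest located minimum, in electronic energy at ωB97M-V/def2-TZVP//B3LYP-D3(BJ)/def2-SVP in the gas phase. The step closes with a reaction energy that comes to -26.9 kcal/mol between the reactant and the product, each at its lowest located minimum, in electronic energy at ωB97M-V/def2-TZVP//B3LYP-D3(BJ)/def2-SVP in the gas phase.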